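`C[C:9]([C:3](=O)[CH:6](C(N)=O)[CH3:4])=[CH2:2]`

Which atoms make up the ring in which the bonds change? At the saddle point the reacting atoms form a ring of six atoms, H4 and five carbon atoms, in the reaction `C[C:9]([C:3](=O)[CH:6](C(N)=O)[CH3:4])=[CH2:2]>>NC(=O)[CH:6]=[CH2:4].C[C:9](=[C:3]=O)[CH3:2]`.

The steps of one class all share one pattern of changing bonds between the same elements; in this step a carbon-hydrogen bond forms, a carbon-carbon bond breaks, a carbon-hydrogen bond breaks, two carbon-carbon single bonds become double bonds and a carbon-carbon double bond becomes a single bond; the members are steps that start from one molecule, taken from two public data sets and computed anew. Of a structure only the changing bonds, and which of them have an atom in common, decide on membership; 10 non-hydrogen atoms is the largest member's size.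

What is the starting molecule? It is an open-chain ketone. Its carbonyl carbon C3 carries the oxygen and two carbon neighbours, C9 and C6. C9 is an alkene carbon: it bears a methyl group and is joined by a double bond to the methylene end C2. C6 is a saturated carbon: it bears one hydrogen, a primary amide group and the methyl carbon C4. H4 is one of the three hydrogens on C4.

Which bonds break? C3-C6 breaks, and this parts the molecule into two fragments. H4-C4 breaks as well.

Which bond forms? C2-H4 forms, and this joins H4 to the methylene end.

Which bonds change their order? C6-C4 rises to a double bond, C9-C3 rises to a double bond, and C2-C9 drops to a single bond.

What stands at the end of the step? There are two molecules. One is acrylamide, where C6 now bears the amide group, one hydrogen and a double bond to C4, and C4 is a methylene end. The other is dimethylketene, where C3 has double bonds to both the oxygen and C9, and C2 is a methyl group, the second one on C9.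

Measured from the minimum at the reactant end of the path, the two barriers share one level, B3LYP-D3(BJ)/def2-SVP, which also gave geometries and harmonic frequencies; the gas counts as ideal, 1 atm, 298.15 K; in this class one molecule passes through the saddle point. To the electronic barrier are added the changes in zero-point energy and thermal enthalpy and the entropy term, which is minus the temperature times the change in entropy. For this step the calculation gives 58.9 kcal/mol in electronic energy and 54.5 kcal/mol in free energy: its correction is -4.4 kcal/mol. The class is counted over 41 steps: their median correction is -3.9 kcal/mol, and four in five of them fall between -5.4 kcal/mol and -2.7 kcal/mol; the step told here lies inside that range. A margin of 1.5 kcal/mol around the electronic barrier less 3.9 kcal/mol took in at least four in five of these steps: keep it for a further step. Checked on this step itself: 55.0 kcal/mol from the rule, 54.5 kcal/mol from the calculation, a distance of 0.5 kcal/mol, inside the margin. This step's electronic barrier is better taken from ωB97M-V/def2-TZVP, which on the same geometries gives 66.0 kcal/mol.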